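The forecaster thought of this four-membered lactone as a ring that should simply fall apart, with nothing transferred. Let us put it on the board: `C[C@@:8]1(CC#N)[CH2:3][O:4][C:9]1=O`. The ring runs from C8 to C3, on to O4, on to C9 and back to C8. C8 bears a methyl group and a cyanomethyl group, C3 is a methylene carbon, and C9 carries the carbonyl oxygen. The bonds C8-C3 and O4-C9 break. C8-C9 rises to a double bond in `CC(=C=O)CC#N`, and C3-O4 rises to a double bond in `C=O`. The step drawn here, read from left to right, is a [2+2] cycloreversion of a beta-lactone to a ketene and a carbonyl compound.

Let us follow the forecaster's reasoning before we look at any number. The forecaster reasoned that two sigma bonds are given up for two pi bonds, with a ketene as a costly product. It reasoned that opening the ring would pay back only part of that cost. The forecaster thought the two groups on C8 would help a little. It argued that the cyano group, one carbon removed from C8, could act only weakly and inductively. The forecaster concluded that the barrier should sit in the range it associated with small lactones coming apart through four centres.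

For the geometry, the forecaster pictured the reverse direction, in which the carbonyl oxygen would attack the central ketene carbon. It reasoned that O4-C9 should therefore form early in that direction and C8-C3 late. Read from our side of the arrow, C8-C3 was expected to be the bond further toward breaking at the transition state, and O4-C9 was expected to be only moderately stretched. The forecaster reasoned that a step costing energy should have a transition state resembling the products. It concluded that the saddle point would be late.

Now we turn to the calculation, and we begin with the climb. Unless something else is named, an energy here is an electronic energy at B3LYP-D3(BJ)/def2-SVP in the gas phase, and a barrier is counted from the minimum at the reactant end of the path. Our lactone faces a barrier in electronic energy above the minimum at the reactant end of the path at B3LYP-D3(BJ)/def2-SVP in the gas phase that comes to 61.0 kcal/mol. The blind forecast of 50.0 kcal/mol for the barrier in electronic energy above the minimum at the reactant end of the path at B3LYP-D3(BJ)/def2-SVP in the gas phase came out 11.0 kcal/mol too low. Beside that climb we write a 33.3 kcal/mol reaction energy in electronic energy between the minima at the two ends of the path at B3LYP-D3(BJ)/def2-SVP in the gas phase.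

Next we take the two ring bonds one at a time. The optimised reactant has C8-C3 at 1.55 Å at the reactant end of the path, and the saddle structure has C8-C3 at 2.28 Å at the transition state. The forecast of 2.25 Å for C8-C3 came out 0.03 Å too short, which counts as a hit. The same two structures give O4-C9 at 1.36 Å at the reactant end of the path and O4-C9 at 1.89 Å at the transition state. The forecast of 1.85 Å for O4-C9 came out 0.04 Å too short, which counts as a hit.

Lengths alone leave us short of a scale for how far each bond has come, so we add bond orders and charges. The bond orders are of Wiberg's kind, in the IAO basis and the charges are IAO charges. On the breaking side we write down a bond order of 0.31 for C8-C3 at the transition state and a bond order of 0.35 for O4-C9. Around the same ring we then find a bond order of 1.35 for C8-C9 and a bond order of 1.46 for C3-O4.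

Let us set each atom beside itself for the charges. The calculation assigns a charge of -0.02 e on C8 at the reactant end of the path and a charge of -0.12 e on C8 at the transition state. For the methylene carbon we have a charge of -0.04 e on C3 at the reactant end of the path and a charge of 0.11 e on C3 at the transition state. The ring oxygen shows a charge of -0.35 e on O4 at the reactant end of the path and a charge of -0.42 e on O4 at the transition state. The carbonyl carbon shows a charge of 0.52 e on C9 at the reactant end of the path and a charge of 0.45 e on C9 at the transition state.

How far along the way to the products do the two bonds stand? C8-C3 has covered 68% of the way to its product bond order, and O4-C9 has covered 67% of the way to its product bond order. C8-C3 and O4-C9 are about equally far along at the transition state. The two breaking bonds have made 68% of their change in bond order on average at the transition state. The path runs in one stage. That leaves the position of the saddle point on the path: the blind forecast that the transition state would be late holds: the saddle point is late.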